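The cyclopropyl member: `C1CC1[N+:4](=[CH2:7])[O-:2].CS(=O)(=O)[C:5]#[N:1]>>CS(=O)(=O)[C:5]1=[N:1][CH2:7][N:4](C2CC2)[O:2]1`. The ethyl member: `CC[N+:4](=[CH2:7])[O-:2].CS(=O)(=O)[C:5]#[N:1]>>CC[N:4]1[CH2:7][N:1]=[C:5](S(C)(=O)=O)[O:2]1`.

Each of the two reactions drawn here, read from left to right, is a 1,3-dipolar cycloaddition of a nitrone to a cyano group.

In both reactions the cyano compound is the same molecule, methanesulfonyl cyanide: C5 bears a methylsulfonyl group and is triple-bonded to N1. The nitrone has one common frame as well. N4 bears a formal positive charge, O2 a formal negative charge, and N4 is double-bonded to the methylene carbon C7. For the cyclopropyl member and the ethyl member alike, two bonds form: C7-N1 and O2-C5. No bond is drawn as broken. C7-N4 drops to a single bond, and N1-C5 goes from a triple to a double bond. The one group that differs stands on N4: a three-membered carbon ring, joined through one of its ring carbons, in the cyclopropyl member, and an ethyl group, joined through its methylene carbon, in the ethyl member. N4 is a reacting atom: it forms no new bond, its bond to C7 changes order, and the group sits directly on it. No bond within the group changes. Each product is a neutral ring of five atoms, in the sequence O2, C5, N1, C7, N4, with the methylsulfonyl group on C5 and the cyclopropyl or ethyl group on N4.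

One set of geometries, from B3LYP-D3(BJ)/def2-SVP, serves both levels; no lower barrier is named where the two lie within 1.0 kcal/mol; the numbers compared are electronic energies in the gas phase; a barrier means, for both members, the height above the separated molecules.

At M06-2X/def2-TZVP the barrier is 5.6 kcal/mol for the cyclopropyl member and 4.0 kcal/mol for the ethyl member; the gap is 1.6 kcal/mol, and the lower barrier is the ethyl member's.

At ωB97M-V/def2-TZVP, the cyclopropyl member has a barrier of 4.8 kcal/mol and the ethyl member one of 3.7 kcal/mol: the two lie 1.1 kcal/mol apart, and the ethyl member has the lower barrier.

Going from M06-2X/def2-TZVP to ωB97M-V/def2-TZVP, the barrier of the cyclopropyl member moves by -0.8 kcal/mol, that of the ethyl member by -0.3 kcal/mol; with its sign, as the ethyl member's barrier less the cyclopropyl member's, the gap reads -1.6 kcal/mol and then -1.1 kcal/mol: a move of 0.5 kcal/mol.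

For the 46 pairs counted in this class, which 40 reactions make up, the median size of a barrier's move is 1.3 kcal/mol, that of a gap's move 0.3 kcal/mol; 0.5 kcal/mol or less holds for eight of ten gaps; among the 31 pairs with a called gap at M06-2X/def2-TZVP the order is the same at ωB97M-V/def2-TZVP for 29, the other way round for none and too close to call for 2; the count holds this pair too.

As for a further pair of this class, what the gap is at M06-2X/def2-TZVP serves as the estimate at ωB97M-V/def2-TZVP, and 0.5 kcal/mol is what eight of ten keep within; against a gap's 0.3 kcal/mol, a barrier's own median move is 1.3 kcal/mol: twice as much or more; how true either level is lies outside these numbers.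

With 0.5 kcal/mol, the move of this pair's gap lies within the 0.5 kcal/mol that eight of ten keep; the ethyl member has the lower barrier at M06-2X/def2-TZVP and at ωB97M-V/def2-TZVP alike: the order holds.

How often such an estimate holds was counted on some computed cases of the class; for further cases it may hold less often.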